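Both paths start from the same two molecules, `C/[N+:5]([CH2-:8])=[CH:7]/[C:2](C)=O` and the alkyne `CC(C)[C:10]#[CH:3]`. In the nitrogen-containing molecule, N5 carries a formal positive charge and bears a methyl group, and C8, a methylene end, carries a formal negative charge. N5 is doubly bonded to C7, and C7 bears a hydrogen and the acetyl group, whose carbonyl carbon is C2. The alkyne offers two carbons: C10, which bears the isopropyl group, and C3, which bears a hydrogen. Each path joins the two ends of the three-atom chain C7, N5, C8 to the two alkyne carbons. Each product holds a five-membered ring with one nitrogen atom, and the formal charges are gone from it. C3-C10 is a triple bond in the alkyne and a double bond in either product, and N5-C7 drops from a double to a single bond in both paths. Two carbon-carbon bonds form in each path, and no bond is drawn as breaking.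

The fork lies in how the ends are paired. C7 and C10 each carry a carbon group, and C8 and C3 carry none. The substituted carbon at unsubstituted carbon path is drawn as `C/[N+:5]([CH2-:8])=[CH:7]/[C:2](C)=O.CC(C)[C:10]#[CH:3]>>CC(C)[C:10]1=[CH:3][C@@H:7]([C:2](C)=O)[N:5](C)[CH2:8]1`. Here C7-C3 and C8-C10 form, and in the ring C3 stands between the carbon with the acetyl group and the carbon with the isopropyl group. The substituted carbon at substituted carbon path pairs the ends the other way, as `C/[N+:5]([CH2-:8])=[CH:7]/[C:2](C)=[O:4].CC(C)[C:10]#[CH:3]>>CC(C)[C:10]1=[CH:3][CH2:8][N:5](C)[C@@H:7]1[C:2](C)=[O:4]`. Here C7-C10 and C8-C3 form, and the carbons with the two groups are directly bonded in the ring. How far has each new bond come at its transition state? How high is each barrier? And where do the two transition states differ?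

Both transition states have the acetyl carbonyl group s-cis to the reacting N5-C7 double bond. For following the bonds and atoms along each path, the charges are IAO charges and the bond orders are of Wiberg's kind, in the IAO basis, at B3LYP-D3(BJ)/def2-SVP. Take the pairing of C7 with C3. C7-C3 has made 21% of its change in bond order at the transition state of the substituted carbon at unsubstituted carbon path, and C8-C10 has made 28% of its change in bond order. Now the opposite pairing, of C7 with C10. C7-C10 has made 18% of its change in bond order at the transition state of the substituted carbon at substituted carbon path, and C8-C3 has made 30% of its change in bond order. As for the position of these saddle points along the way from molecules to ring, the transition state is early in both paths.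

How high do these two structures lie? Unless something else is named, barriers are counted from the separated molecules and given in electronic energy, in the gas phase, at ωB97M-V/def2-TZVP//B3LYP-D3(BJ)/def2-SVP. Placing the two paths side by side, the barrier in electronic energy above the separated molecules at ωB97M-V/def2-TZVP//B3LYP-D3(BJ)/def2-SVP in the gas phase on the substituted carbon at unsubstituted carbon path, 7.2 kcal/mol, and that on the substituted carbon at substituted carbon path, 6.7 kcal/mol, are about the same. Put as a gap, the barrier in electronic energy above the separated molecules at ωB97M-V/def2-TZVP//B3LYP-D3(BJ)/def2-SVP in the gas phase of the substituted carbon at substituted carbon path and that of the substituted carbon at unsubstituted carbon path lie 0.5 kcal/mol apart, which counts as about the same. As for a verdict between the two pairings, the substituted carbon at substituted carbon path and the substituted carbon at unsubstituted carbon path lie too close to name a winner.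

What do the reacting carbons look like at the two saddle points? Begin with the methylene end of the chain: the charge on C8 at the transition state of the substituted carbon at unsubstituted carbon path, -0.21 e, and that at the transition state of the substituted carbon at substituted carbon path, -0.19 e, are about the same. The other end of the chain shows a charge of -0.19 e on C7 at the transition state of the substituted carbon at unsubstituted carbon path and a charge of -0.21 e on C7 at the transition state of the substituted carbon at substituted carbon path. On the alkyne side, the calculation places a charge of -0.25 e on C3 at the transition state of the substituted carbon at unsubstituted carbon path and a charge of -0.06 e on C10. The rival structure has a charge of -0.26 e on C3 at the transition state of the substituted carbon at substituted carbon path and a charge of -0.04 e on C10.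

How do the two ring products stand relative to the starting molecules? The reaction energy in electronic energy between the separate, relaxed molecules of the two sides at ωB97M-V/def2-TZVP//B3LYP-D3(BJ)/def2-SVP in the gas phase on the substituted carbon at substituted carbon path, -71.9 kcal/mol, is lower than that on the substituted carbon at unsubstituted carbon path, -70.8 kcal/mol. The functional and basis set that supplied the optimised structures give a pair of barriers of their own. The barrier in electronic energy above the separated molecules at B3LYP-D3(BJ)/def2-SVP in the gas phase on the substituted carbon at unsubstituted carbon path, 4.1 kcal/mol, is higher than that on the substituted carbon at substituted carbon path, 3.0 kcal/mol.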